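How high is the barrier of this step, and what does that number count from?

Start with the groups around the reacting atoms in `CC[C:9](=O)[O:8]/[CH:6]=[N:5]/c1cccc(F)c1>>CC[C:9](=O)[N:5](c1cccc(F)c1)[CH:6]=[O:8]`. C9 is the carbonyl carbon of a propanoyl group and is bonded to O8. O8 sits on C6, which carries one hydrogen and a double bond to N5. N5 carries a benzene ring with a fluorine in the meta position. Read across, N5-C9 forms and O8-C9 breaks, C6-O8 rises to a double bond and C6-N5 drops to a single bond. The step drawn here, read from left to right, is a Mumm rearrangement.

What should such a step cost? The forecaster pictured N5 attacking C9 as O8-C9 let go. The forecaster judged N5 a weak nucleophile because of the fluorinated ring. The forecaster thought C9 a reasonable electrophile and assumed the drawn geometry would hold N5 close to it. The forecaster expected a barrier that heat could overcome. For the overall energy, the forecaster reasoned that the product would gain by sharing the nitrogen lone pair between two carbonyls. It reasoned that turning an imine double bond into a carbonyl double bond should also help. It judged that the aryl group would dilute the gain. The forecaster expected a step running downhill.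

To answer with numbers, we must first fix the terms. The setting, unless another is named: electronic energy, ωB97M-V/def2-TZVP//B3LYP-D3(BJ)/def2-SVP, the gas phase, with a barrier measured from the reactant at its lowest located minimum. From that zero the step faces a barrier that comes to 24.5 kcal/mol in electronic energy above the reactant at its lowest located minimum at ωB97M-V/def2-TZVP//B3LYP-D3(BJ)/def2-SVP in the gas phase. The blind forecast of 28.0 kcal/mol for the barrier in electronic energy above the reactant at its lowest located minimum at ωB97M-V/def2-TZVP//B3LYP-D3(BJ)/def2-SVP in the gas phase came out 3.5 kcal/mol too high.

The count can also start elsewhere. The path itself begins in a minimum of its own, and from there the count gives a barrier that comes to 19.9 kcal/mol in electronic energy above the minimum at the reactant end of the path at ωB97M-V/def2-TZVP//B3LYP-D3(BJ)/def2-SVP in the gas phase.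

What about the level of theory? One set of structures, the saddle point and the minima on both sides as optimised at B3LYP-D3(BJ)/def2-SVP, gives a barrier in electronic energy above the reactant at its lowest located minimum in the gas phase of 21.9 kcal/mol at B3LYP-D3(BJ)/def2-SVP, 21.5 kcal/mol at B3LYP-D3(BJ)/6-31G(d), 21.4 kcal/mol at B3LYP-D3(BJ)/def2-TZVP, 22.2 kcal/mol at PBE0-D3(BJ)/def2-TZVP and 24.5 kcal/mol at ωB97M-V/def2-TZVP. Measured against the geometry's own level, from B3LYP-D3(BJ)/def2-SVP to B3LYP-D3(BJ)/6-31G(d)//B3LYP-D3(BJ)/def2-SVP the barrier, counted from the reactant at its lowest located minimum, moves by 0.4 kcal/mol: the two values count as about the same; both barriers are in electronic energy in the gas phase. Another basis set gives a second comparison: from B3LYP-D3(BJ)/def2-SVP to B3LYP-D3(BJ)/def2-TZVP//B3LYP-D3(BJ)/def2-SVP the barrier, counted from the reactant at its lowest located minimum, moves by 0.5 kcal/mol: the two values count as about the same; both barriers are in electronic energy in the gas phase. A different functional comes next: from B3LYP-D3(BJ)/def2-SVP to PBE0-D3(BJ)/def2-TZVP//B3LYP-D3(BJ)/def2-SVP the barrier, counted from the reactant at its lowest located minimum, moves by 0.3 kcal/mol: the two values count as about the same; both barriers are in electronic energy in the gas phase.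

Two solvents come last, each through two continuum models. With one solvent, going from the gas phase to a conductor-like polarizable continuum model of acetonitrile at B3LYP-D3(BJ)/def2-SVP, in electronic energy, moves the barrier, counted from the reactant at its lowest located minimum, by 0.2 kcal/mol: the two values count as about the same, and going from the gas phase to the SMD (solvation model based on density) continuum model of acetonitrile at B3LYP-D3(BJ)/def2-SVP, in electronic energy, moves the barrier, counted from the reactant at its lowest located minimum, by 0.9 kcal/mol: the two values count as about the same. With the other, going from the gas phase to a conductor-like polarizable continuum model of toluene at B3LYP-D3(BJ)/def2-SVP, in electronic energy, moves the barrier, counted from the reactant at its lowest located minimum, by 0.1 kcal/mol: the two values count as about the same, and going from the gas phase to the SMD (solvation model based on density) continuum model of toluene at B3LYP-D3(BJ)/def2-SVP, in electronic energy, lowers the barrier, counted from the reactant at its lowest located minimum, by 1.1 kcal/mol.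

Now for where the step leads. The path ends with a reaction energy that comes to -14.0 kcal/mol in electronic energy between the minima at the two ends of the path at ωB97M-V/def2-TZVP//B3LYP-D3(BJ)/def2-SVP in the gas phase. The geometry's own level gives a reaction energy that comes to -16.0 kcal/mol in electronic energy between the minima at the two ends of the path at B3LYP-D3(BJ)/def2-SVP in the gas phase. The step also has a reaction energy that comes to -11.2 kcal/mol in electronic energy between the reactant and the product, each at its lowest located minimum at ωB97M-V/def2-TZVP//B3LYP-D3(BJ)/def2-SVP in the gas phase. The blind forecast of -15.0 kcal/mol for the reaction energy in electronic energy between the reactant and the product, each at its lowest located minimum at ωB97M-V/def2-TZVP//B3LYP-D3(BJ)/def2-SVP in the gas phase came out 3.8 kcal/mol too low.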